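`CC[C:2]#[N+:9][O-:1].COB(OC)[C:4]#[CH:6]`

C2 carries an ethyl group and is joined to N9, which bears O1. C4 carries a boron atom with two methoxy groups, and C6 carries a hydrogen. What becomes of these atoms? The drawing settles that: `CC[C:2]#[N+:9][O-:1].COB(OC)[C:4]#[CH:6]>>CC[c:2]1[n:9][o:1][c:4](B(OC)OC)[cH:6]1`. As drawn, from left to right, this step is a 1,3-dipolar cycloaddition of a nitrile oxide to an alkyne. C2-C6 and O1-C4 are the two bonds that form. The product holds a ring of five atoms.

What should this cost? The forecaster reasoned that the boron group would lower the empty orbital of the alkyne and trim the barrier. It thought the methoxy groups would temper that effect. Distorting the two linear partners should cost energy. The forecaster judged the nitrile oxide a reactive dipole and alkynes good partners. The forecaster inferred a figure for the barrier from this balance. The forecaster expected two pi bonds to be traded for two sigma bonds, and it expected the step to run strongly downhill.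

Before any figure can mean anything, its terms must be fixed: the level is ωB97M-V/def2-TZVP//B3LYP-D3(BJ)/def2-SVP in the gas phase, the energies are given in electronic energy and a barrier is counted from the separated molecules, unless something else is named. For the saddle point of this step, the calculation gives a barrier of 11.2 kcal/mol above the separated molecules, in electronic energy at ωB97M-V/def2-TZVP//B3LYP-D3(BJ)/def2-SVP in the gas phase. The blind forecast of 12.0 kcal/mol for the barrier in electronic energy above the separated molecules at ωB97M-V/def2-TZVP//B3LYP-D3(BJ)/def2-SVP in the gas phase lies 0.8 kcal/mol over the calculated value and counts as a hit.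

Is that the only number a careful reader needs? What does zero-point motion change? The saddle point stands at a barrier of 11.7 kcal/mol above the separated molecules, in electronic energy with zero-point energy at ωB97M-V/def2-TZVP//B3LYP-D3(BJ)/def2-SVP in the gas phase. The enthalpy of activation is the heat needed to bring the separated molecules to the saddle point at constant pressure. Here it comes to a barrier of 11.4 kcal/mol above the separated molecules, in enthalpy at ωB97M-V/def2-TZVP//B3LYP-D3(BJ)/def2-SVP in the gas phase.

And once free energy is the question? The step then shows a barrier of 23.7 kcal/mol above the separated molecules, in free energy (harmonic, 1 atm) at ωB97M-V/def2-TZVP//B3LYP-D3(BJ)/def2-SVP in the gas phase. Can the low modes be left as they are? Treated with more care, they bring a barrier of 24.9 kcal/mol above the separated molecules, in free energy (low modes after Grimme, 1 atm) at ωB97M-V/def2-TZVP//B3LYP-D3(BJ)/def2-SVP in the gas phase. What of the standard state? The step has a barrier of 21.8 kcal/mol above the separated molecules, in free energy (harmonic, 1 M) at ωB97M-V/def2-TZVP//B3LYP-D3(BJ)/def2-SVP in the gas phase. Its counterpart is a barrier of 23.0 kcal/mol above the separated molecules, in free energy (low modes after Grimme, 1 M) at ωB97M-V/def2-TZVP//B3LYP-D3(BJ)/def2-SVP in the gas phase.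

Where does the step lead? The calculation finds a -72.7 kcal/mol reaction energy between the minima at the two ends of the path, in electronic energy at ωB97M-V/def2-TZVP//B3LYP-D3(BJ)/def2-SVP in the gas phase. The same minima show a -69.0 kcal/mol reaction energy between the minima at the two ends of the path, in electronic energy at B3LYP-D3(BJ)/def2-SVP in the gas phase. The separate molecules have a -79.9 kcal/mol reaction energy between the separate, relaxed molecules of the two sides, in electronic energy at ωB97M-V/def2-TZVP//B3LYP-D3(BJ)/def2-SVP in the gas phase. The blind forecast of -66.0 kcal/mol for the reaction energy in electronic energy between the separate, relaxed molecules of the two sides at ωB97M-V/def2-TZVP//B3LYP-D3(BJ)/def2-SVP in the gas phase lies 13.9 kcal/mol over the calculated value.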